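Notes to self on what "the barrier" means, worked on one rearrangement. Start from the drawing of `C/[CH:7]=[CH:6]\[CH2:4][O:1]/[CH:8]=[CH:2]/C1CCC1`. O1 links the methylene C4 to the vinyl carbon C8. C7 carries a methyl group, and C2 carries a cyclobutyl ring of four carbons. The allyl double bond C6-C7 is drawn cis, the enol ether double bond C2-C8 trans. Going to `C[C@H:7]([CH:6]=[CH2:4])[C@@H:2](C1CCC1)[CH:8]=[O:1]`, C2-C7 forms and O1-C4 breaks. C8-O1 rises to a double bond, and so C8 ends as an aldehyde carbon. C4-C6 rises to a double bond, C2-C8 drops to a single bond, and C6-C7 drops to a single bond. The reacting atoms form a ring of six atoms at the transition state, in the chair shape.

What would one say with no computer at hand? The forecaster reasoned that alkyl groups on both bond-forming carbons would push the barrier up and also steady the transition state, with the two effects expected to balance roughly. It thought that the cis methyl group would add some cost over an unsubstituted parent. The cyclobutyl group was expected to stay a spectator. For the reaction energy, the forecaster argued that trading a carbon-oxygen single bond and a carbon-carbon double bond for a carbonyl and a carbon-carbon single bond should pay well. It reasoned that ending with a terminal alkene in place of the disubstituted ones would eat part of that gain.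

Now the convention, stated once: the level is ωB97M-V/def2-TZVP//B3LYP-D3(BJ)/def2-SVP in the gas phase and the energies are given in electronic energy, unless something else is named; a barrier is counted from the reactant at its lowest located minimum. For this saddle point the calculation finds a 31.7 kcal/mol barrier in electronic energy above the reactant at its lowest located minimum at ωB97M-V/def2-TZVP//B3LYP-D3(BJ)/def2-SVP in the gas phase. On that number, the blind forecast of 31.0 kcal/mol for the barrier in electronic energy above the reactant at its lowest located minimum at ωB97M-V/def2-TZVP//B3LYP-D3(BJ)/def2-SVP in the gas phase came out 0.7 kcal/mol too low, which counts as a hit. The blind forecast of -16.0 kcal/mol for the reaction energy in electronic energy between the separate, relaxed molecules of the two sides at ωB97M-V/def2-TZVP//B3LYP-D3(BJ)/def2-SVP in the gas phase came out 0.4 kcal/mol too high, which counts as a hit.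

Next, the kind of energy, one correction at a time. Zero-point energy comes in: going from electronic energy to electronic energy with zero-point energy at B3LYP-D3(BJ)/def2-SVP in the gas phase lowers the barrier, counted from the reactant at its lowest located minimum, by 1.3 kcal/mol. The enthalpy of activation is the enthalpy difference between the saddle point and the reactant, meaning electronic energy plus zero-point and thermal terms. For this step, going from electronic energy to enthalpy at B3LYP-D3(BJ)/def2-SVP in the gas phase lowers the barrier, counted from the reactant at its lowest located minimum, by 1.8 kcal/mol. With the entropy term included, the climb comes out as a 32.2 kcal/mol barrier in free energy (harmonic, 1 atm) above the reactant at its lowest located minimum at ωB97M-V/def2-TZVP//B3LYP-D3(BJ)/def2-SVP in the gas phase. Treating the low modes differently gives a 31.4 kcal/mol barrier in free energy (low modes after Grimme, 1 atm) above the reactant at its lowest located minimum at ωB97M-V/def2-TZVP//B3LYP-D3(BJ)/def2-SVP in the gas phase. Changing the standard state leaves a 32.2 kcal/mol barrier in free energy (harmonic, 1 M) above the reactant at its lowest located minimum at ωB97M-V/def2-TZVP//B3LYP-D3(BJ)/def2-SVP in the gas phase.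

Finally the starting point of the count. Counting from where the path itself ends on the reactant side, the computed value is a 30.3 kcal/mol barrier in electronic energy above the minimum at the reactant end of the path at ωB97M-V/def2-TZVP//B3LYP-D3(BJ)/def2-SVP in the gas phase.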